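How can I tell what happens in this step, `F[C:1]1=[C:6](Cl)[C:9](=[O:10])[C:3](=[O:2])[O:5]1>>[O+:2]#[C-:3].F[C:1](=[O:5])[C:6](Cl)=[C:9]=[O:10]`, just by looking at the structures?

Take it slowly, and begin with the reactant alone, `[O:2]=[C:3]1[O:5][C:1](F)=[C:6](Cl)[C:9]1=[O:10]`. It is a five-membered ring made of C1, C6, C9, C3 and O5. C1 bears the fluorine and is bonded to the ring oxygen O5. C6 bears the chlorine and is double-bonded to C1. C9 is a carbonyl carbon with O10 on it. Next to it stands C3, a second carbonyl carbon with O2 on it, and C3 closes the ring through O5. So C3 sits between a carbonyl carbon on one side and the ring oxygen on the other, and that oxygen is joined in turn to the fluorine-bearing carbon.

Now compare the other side of the arrow. There you find `[C-:3]#[O+:2]`, which holds just C3 and O2, and `[O:10]=[C:9]=[C:6](Cl)[C:1](=[O:5])F`, an open chain that keeps C1, O5, C6, C9 and O10 with both halogens. C9 keeps O10, C1 keeps O5, and the halogens stay on the carbons that carried them. So two bonds must break, O5-C3 and C3-C9, and these are the two bonds that tie C3 to the ring. O5-C1 rises to a double bond, C9-C6 rises to a double bond, C3-O2 rises to a triple bond, and C6-C1 drops to a single bond.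

As drawn, from left to right, this step is a loss of carbon monoxide from a furan-2,3-dione to an alpha-oxoketene.

What might one expect from this picture alone? The forecaster reasoned that C3-C9 would be intrinsically weak as a bond between two adjacent carbonyl carbons. It expected that bond to lengthen first, helped by C9 taking on ketene character. The forecaster thought that O5-C3 would keep its ester stabilisation until C3 had largely left C9. It expected the oxygen lone pair to shift toward C1 only then. The forecaster reasoned that the product pair would lie above the closed ring in electronic energy, and it expected a central transition state from that. A single transition state should carry the whole step, since no zwitterion or diradical should be stabilised enough to pause the motion. For the height of the barrier the forecaster argued from fragmentations that release carbon monoxide from an unsaturated ring.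

Now let us walk along the path, and for that you need the ground rules: energies are given in electronic energy at B3LYP-D3(BJ)/def2-SVP in the gas phase, unless something else is named, and a barrier is counted from the minimum at the reactant end of the path. For the bonds, by bond order is meant the Wiberg bond order in the IAO basis.

Keep your eye on C3 and its two ties to the ring, O5-C3 and C3-C9. In the calculation, at 1% of the stretch of the path in which the bonds change the electronic energy at B3LYP-D3(BJ)/def2-SVP in the gas phase is 2.6 kcal/mol above the minimum at the reactant end of the path, with O5-C3 at 1.52 Å (bond order 0.79), C3-C9 at 1.57 Å (0.85).

Where on the path does the molecule reach the top of its climb? The transition state lies at 51% of the stretch of the path in which the bonds change. What do the two ties to C3 look like up there? Look at them at that spot: at 51% of the stretch of the path in which the bonds change the electronic energy at B3LYP-D3(BJ)/def2-SVP in the gas phase is 17.0 kcal/mol above the minimum at the reactant end of the path, with O5-C3 at 2.22 Å (bond order 0.16), C3-C9 at 1.96 Å (0.43). At the transition state, C3-C9 is less advanced than O5-C3.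

That invites a sharper question, one you can ask of any pair of bonds: which of the two gets through its change first? O5-C3 reaches half of its change at 18% of the stretch of the path in which the bonds change, while C3-C9 reaches half of its change at 51% of that stretch. On the sequence of the two bonds, the blind forecast that C3-C9 would change before O5-C3 along the path does not hold: along the path O5-C3 changes before C3-C9.

Next comes the height of that top, the number everyone wants from a step like this. The climb comes out as a barrier in electronic energy above the minimum at the reactant end of the path at B3LYP-D3(BJ)/def2-SVP in the gas phase that comes to 17.0 kcal/mol. Beside it stands a barrier in electronic energy above the minimum at the reactant end of the path at ωB97M-V/def2-TZVP//B3LYP-D3(BJ)/def2-SVP in the gas phase that comes to 16.4 kcal/mol. The blind forecast of 33.0 kcal/mol for the barrier in electronic energy above the minimum at the reactant end of the path at B3LYP-D3(BJ)/def2-SVP in the gas phase came out 16.0 kcal/mol too high. The blind forecast that the transition state would be central does not hold: judged by how far the bond changes have come, the transition state is late. Regarding the shape of the profile, the forecast that the path would run in one stage holds: the path has a single stage.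

One stretch of the path is still to be walked, so go back to the atoms. What is left of the two ties to the departing carbon further on? At 98% of the stretch of the path in which the bonds change the electronic energy at B3LYP-D3(BJ)/def2-SVP in the gas phase is 11.6 kcal/mol above the minimum at the reactant end of the path, with O5-C3 at 2.56 Å (bond order 0.05), C3-C9 at 2.63 Å (0.06). The point at 98% of that stretch is not the path's end: its energy stands 4.9 kcal/mol above the minimum at the product end of the path. The step has a reaction energy in electronic energy between the minima at the two ends of the path at B3LYP-D3(BJ)/def2-SVP in the gas phase that comes to 6.7 kcal/mol.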